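`Br[C:6]([CH:8]=[CH2:3])=[CH2:1].c1coc([CH:9]=[O:2])n1>>Br[C:6]1=[CH:8][CH2:3][C@@H:9](c2ncco2)[O:2][CH2:1]1`

`Br[C:6]([CH:8]=[CH2:3])=[CH2:1].CC(=O)OC[CH:9]=[O:2]>>CC(=O)OC[C@H:9]1[CH2:3][CH:8]=[C:6](Br)[CH2:1][O:2]1`

The pair shown is made of two reactions of a single class: each time, from left to right as drawn, a hetero-Diels-Alder reaction of a diene with a heterodienophile.

Both reactions start from the same bromodiene: C1 is double-bonded to C6, C6 carries the bromine and is singly bonded to C8, and C8 is double-bonded to C3. Each left-hand side also holds an aldehyde, with its carbon C9 double-bonded to O2. Each right-hand side is one molecule, built on a six-membered ring of C1, C6, C8, C3, C9 and O2. That ring has two bonds that the left-hand side lacks: C3-C9 and C1-O2 are new. C8-C6 rises to a double bond, while C3-C8, C6-C1 and C9-O2 each drop to a single bond. Between the labelled atoms, no connection is gone. The one group that is changed sits on C9 on both sides, so it stands on an atom whose bonds change. On the right-hand side, that carbon is the ring atom joined to O2 and C3. In the oxazol-2-yl member the group is a five-membered ring holding one oxygen and one nitrogen, attached to C9 through the ring carbon between those two atoms. In the acetoxymethyl member a methylene carbon is attached to C9, and the acetate oxygen on that carbon lies one atom further off.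

One definition serves both members: right-hand side less left-hand side, taken between the separate, relaxed molecules of the two sides; at neither level is a structure relaxed again: reactants and products stand as optimised at B3LYP-D3(BJ)/def2-SVP; only the level changes; the reaction energies stay electronic and in the gas phase; lower means further towards the negative; at 1.0 kcal/mol or less apart, two reaction energies are too close to call.

The reaction energies at B3LYP/def2-SVP are -20.6 kcal/mol (the oxazol-2-yl member) and -23.2 kcal/mol (the acetoxymethyl member); the two differ by 2.6 kcal/mol, with the acetoxymethyl member the lower.

For the reaction energy at B3LYP-D3(BJ)/def2-SVP the calculation returns -27.4 kcal/mol for the oxazol-2-yl member and -30.0 kcal/mol for the acetoxymethyl member: the acetoxymethyl member is lower in reaction energy by 2.6 kcal/mol.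

Run the acetoxymethyl member's reaction forwards and the oxazol-2-yl member's backwards, on paper: the energy of that exchange is the acetoxymethyl member's reaction energy less the oxazol-2-yl member's.

The shifts from B3LYP/def2-SVP to B3LYP-D3(BJ)/def2-SVP are -6.8 kcal/mol (the oxazol-2-yl member) and -6.8 kcal/mol (the acetoxymethyl member); the difference is -2.6 kcal/mol both times: unchanged to the tenth.

From 1,358 reactions of this class 1,499 pairs were formed and counted: the median sizes are 6.8 kcal/mol for the shift of a reaction energy and 0.4 kcal/mol for the change of a difference; in eight pairs out of ten the change stays at 1.3 kcal/mol or less; a lower member can be named at B3LYP/def2-SVP in 1,148 pairs: at B3LYP-D3(BJ)/def2-SVP the same member is lower in 1,013, the other in 6, and the call is too close in 129; this pair is one of the pairs counted for the class.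

For a pair of the class that was not counted, no correction is applied: the difference at B3LYP/def2-SVP is taken over at B3LYP-D3(BJ)/def2-SVP, and eight times out of ten that misses by 1.3 kcal/mol or less; the lower member stays the lower in 1,013 of 1,148 pairs that can be ranked; single reaction energies are shifted at least twice as much, 6.8 kcal/mol against 0.4 kcal/mol in the median; agreement between the two settings is counted; the accuracy of either level is a separate matter.

The rule holds exactly here: the difference is the same to the tenth at both settings; the acetoxymethyl member stays the lower member, at B3LYP/def2-SVP and at B3LYP-D3(BJ)/def2-SVP.

How often such an estimate holds was counted on some computed cases of the class; for further cases it may hold less often.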